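In `c1coc(C/[C:7](=[O+:9]/[O-:8])[CH2:4]c2ccco2)c1>>c1coc(C/[C:7]([O:9][OH:8])=[CH:4]\c2ccco2)c1`, H4-O8 forms. H4-C4 breaks in the same step. The step drawn here, read from left to right, is a 1,4-shift of a hydrogen from the syn alkyl group of a carbonyl oxide to its end oxygen. The reactant is a neutral molecule drawn with separated charges: C7 is doubly bonded to O9, which carries a formal positive charge, and O9 is singly bonded to the end oxygen O8, which carries a formal negative charge. Besides O9, C7 bears two methylene groups, and each of these bears a furan ring. Each furan ring has five ring atoms, one of them oxygen, and is attached through the ring carbon next to that oxygen. C4 is the carbon of the syn group; it bears H4, a second hydrogen, its furan ring and C7. As drawn, O8 carries no hydrogen and has O9 as its one neighbour. The atoms C4, C7, O9 and O8 make up the chain along which H4 moves, with C4 at one end and O8 at the other. The product is a vinyl hydroperoxide: C4-C7 rises to a double bond and C7-O9 drops to a single bond, O8 now bears the former H4, C4 bears one hydrogen and its furan ring, and both formal charges are gone. Geometries from B3LYP-D3(BJ)/def2-SVP; on them electronic energies in the gas phase, barriers from the reactant at its lowest located minimum. From B3LYP-D3(BJ)/def2-SVP to B3LYP-D3(BJ)/def2-TZVP this step's barrier goes from 13.8 kcal/mol to 15.7 kcal/mol: by +1.9 kcal/mol. That move has a median of +1.3 kcal/mol in its class (52 steps computed alike) and runs from +0.6 kcal/mol to +1.8 kcal/mol in eight of ten: this step lies over the upper end of that span. With the median of the class added, the barrier at B3LYP-D3(BJ)/def2-SVP met the one at B3LYP-D3(BJ)/def2-TZVP within 0.7 kcal/mol in eight of ten or more of the counted steps; the same sum and allowance serve for a next step computed alike. With nothing added this step's barriers at B3LYP-D3(BJ)/def2-SVP and at B3LYP-D3(BJ)/def2-TZVP lie 1.9 kcal/mol apart; the sum with the median, 15.1 kcal/mol, is 0.6 kcal/mol off, within the allowance; the allowance is the longer of the span's two sides from the median, so a step beyond the end nearer the median can still lie within the allowance. The 52 steps counted include this step.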